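The drawing `O=[N+]([O-])[C:3]1=[CH:2][C@@H:6]2O[C@H:7]1[CH:8]=[CH:9]2>>O=[N+]([O-])[c:3]1[cH:2][cH:6]o[cH:7]1.[CH:9]#[CH:8]` puts a nitro group on C3, the alkene carbon next to the bridgehead C7, and that is the one substituent on the left-hand molecule; C2, C6, C7, C8 and C9 each carry one hydrogen.

The step drawn here, read from left to right, is a retro-Diels-Alder loss of an alkyne from a 7-oxanorbornadiene to a furan.

What is the molecule on the left, `O=[N+]([O-])[C:3]1=[CH:2][C@H:6]2[CH:9]=[CH:8][C@@H:7]1O2`? It is a bicycle of seven ring atoms, six carbons and one oxygen. The oxygen bridges C6 and C7. Two further bridges span those same bridgeheads, each of two carbons and each with a double bond: one holds C2 and C3, the other C8 and C9, attached through C6-C9 and C7-C8.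

What stands on the right? Two separate molecules. One, `O=[N+]([O-])[c:3]1[cH:2][cH:6]o[cH:7]1`, is a furan, a five-membered ring of four carbons and one oxygen. Its nitro group stands on C3, with C7 between that carbon and the ring oxygen. The other, `[CH:9]#[CH:8]`, is acetylene, made of C8 and C9 with their hydrogens.

Which bonds are gone? C6-C9 and C7-C8 break, and this cuts the bridge of C8 and C9 away from the ring.

Which bonds are new? No bond joins two atoms that were apart on the left; the new bonds lie between atoms already joined. C8-C9 rises to a triple bond. C6-C2 and C3-C7 each rise to a double bond, and C2-C3 drops to a single bond.

In this class one molecule becomes two; the two reaction energies told here are taken between the separate, relaxed molecules of the two sides, as the product side's energy less the reactant side's; the geometries, the harmonic frequencies and the energies all come from one level, B3LYP-D3(BJ)/def2-SVP in the gas phase. This step's reaction energy is 14.0 kcal/mol in electronic energy and 9.9 kcal/mol with zero-point energy: a correction of -4.1 kcal/mol. Zero-point energy is what vibrations hold even at absolute zero; where one molecule splits, some of its vibrations turn into translation and rotation of the two parts, which takes from the product side's zero-point energy. Whatever the class, over 8,144 computed steps in which one molecule becomes two, the largest with 24 non-hydrogen atoms, the median correction is -3.8 kcal/mol, four in five from -5.0 kcal/mol to -2.4 kcal/mol; without a class to go by, the estimate is the electronic reaction energy less 3.8 kcal/mol, give or take 1.4 kcal/mol. -3.8 kcal/mol is the median correction of 242 counted steps of this one class; four in five of them lie from -4.4 kcal/mol to -3.0 kcal/mol; the step told here stands inside that range. The finer rule puts the reaction energy with zero-point energy of a further step of the class at its electronic reaction energy less 3.8 kcal/mol, margin 0.8 kcal/mol, that range's farthest reach from its median; both margins are on the correction between the two kinds of energy, neither on the level's own error. Worked on this step, the rule by the count of molecules gives 10.2 kcal/mol; computed: 9.9 kcal/mol; 0.3 kcal/mol apart, inside the count's margin of 1.4 kcal/mol. With the class's median instead, 14.0 kcal/mol less 3.8 kcal/mol makes 10.2 kcal/mol, 0.3 kcal/mol away from the computed 9.9 kcal/mol, inside the class's margin of 0.8 kcal/mol; here the two rules come equally near.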